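Groups on and next to the reacting atoms, as drawn in `C/[C:7](=[N:1]\O)[CH:5](C)[C:9]#N>>C/[C:7]([N:1](O)[C:9]#N)=[CH:5]/C`: a methyl group and the oxime nitrogen N1 on C7, a hydroxy group on N1, and on C5 a hydrogen, a methyl group and the cyano group with its carbon C9.

A class means here the same pattern of bonds that form, break or change their order, between the same elements; its members are steps of two public data sets, computed anew.

The reactant is an open chain and an oxime and a nitrile at once. C7 holds the double bond to N1, and its neighbour C5 is a saturated carbon that carries the nitrile. No ring appears in the drawing of either molecule.

Four atoms carry all the bond changes: N1, C5, C7 and C9. N1-C9 forms. C5-C9 breaks. C5-C7 rises to a double bond. C7-N1 drops to a single bond. C9 is the atom that changes partner, from C5 to N1, and it keeps its triple bond to the nitrile nitrogen as drawn. The hydroxy oxygen and the hydrogen on C5 stay out of the bond changes as drawn, so no hydrogen changes place in this step.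

At the saddle point the reacting atoms form a ring of four atoms: C5, C7, N1 and C9, in that order round the ring.

The product is an open-chain alkene. Its new double bond joins C5, which bears a hydrogen and a methyl group, to C7, which bears a methyl group and N1. N1 now has three single bonds, and the cyano group stands on it beside the hydroxy group.

Electronic energies in the gas phase, barriers from the minimum at the reactant end of the path; both levels on geometries from B3LYP-D3(BJ)/def2-SVP.

This step's barrier reads 69.8 kcal/mol at B3LYP/def2-SVP and 69.9 kcal/mol at B3LYP-D3(BJ)/def2-SVP, a move by +0.1 kcal/mol.

Of its class 282 steps are computed alike: for them that move has a median of -0.1 kcal/mol, and eight of ten lie between -0.8 kcal/mol and +0.5 kcal/mol: this step lies inside that span.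

A small median move, -0.1 kcal/mol: what counts on a next step of this class computed alike is the allowance, 0.7 kcal/mol around the barrier at B3LYP/def2-SVP with the median added: it held in eight of ten or more of these steps.

For this step too the sum came within the allowance: 69.7 kcal/mol, 0.2 kcal/mol from its barrier at B3LYP-D3(BJ)/def2-SVP; with nothing added the two barriers lie 0.1 kcal/mol apart; this step is one of the 282 steps counted.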